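What the forecaster could see was the drawn reaction, `O=[C:6]=[CH:4]N[CH:5]=[O:3]>>O=[C:6]1[O:3][CH:5]2N[CH:4]12`, the list of bonds that change, and the method by which the step was to be treated. What it could not see was any energy, any distance, or any bond order of the path. The case is of interest as a calibration of reasoning from structure alone against one calculation.

The structures themselves say a good deal. The reactant `O=[C:6]=[CH:4]N[CH:5]=[O:3]` is an open chain in which a nitrogen atom links C4 to C5. C4 is doubly bonded to C6, which carries a further oxygen. C5 is doubly bonded to O3. In the product `O=[C:6]1[O:3][CH:5]2N[CH:4]12` the C5-C4 bond forms, and the C6-O3 bond forms as well. C4 and C5 are both bonded to the nitrogen, so the new carbon-carbon bond closes a three-membered ring. The atoms C6, O3, C5 and C4 make up a four-membered ring that shares the C5-C4 edge with it. In the drawing, C4-C6 drops to a single bond and C5-O3 drops to a single bond.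

From this the forecaster reasoned that a product made of two small fused rings should lie high above the open chain. The forecaster inferred that the transition state should therefore come late and should look like the product. It reasoned that C6 would be the natural site of attack for O3, so the carbon-oxygen contact was expected to be the tighter of the two. The forecaster thought that C5 would be a reluctant partner for C4, so the carbon-carbon contact was expected to be the longer one. The forecaster argued that bending the chain into so compact a shape should be costly, and it expected a barrier above that of ordinary additions of this kind.

The geometry of the saddle point comes first. There the reacting atoms form a ring of four atoms. For the carbon-carbon contact the optimised structure has a C5-C4 distance of 1.79 Å at the transition state, which compares with a C5-C4 distance of 1.48 Å at the product end of the path. On this distance, the blind forecast of 2.05 Å for C5-C4 at the transition state is 0.26 Å longer than the calculated value. The carbon-oxygen contact is found with a C6-O3 distance of 1.82 Å, and the path ends with a C6-O3 distance of 1.39 Å at the product end of the path. The blind forecast of 1.80 Å for C6-O3 at the transition state is 0.02 Å shorter than the calculated value and counts as a hit.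

How far the bonds have come is a question of bond orders, for which a convention is needed: the bond orders are of Wiberg's kind, in the IAO basis and the charges are IAO charges, at B3LYP-D3(BJ)/def2-SVP. In the calculation, the bond order of C5-C4 at the transition state, 0.47, and that of C6-O3, 0.43, are about the same. The other two bonds of the ring appear with a C4-C6 bond order of 1.26 at the transition state and a C5-O3 bond order of 1.25. As for the course of the path, along the path the bonds change in one stage, and along the path C5-C4 and C6-O3 change together. Expressed as progress, C5-C4 stands at 49% of its change in bond order at the transition state and C6-O3 stands at 43% of its change in bond order; on average the two forming bonds stand at 46% of their change in bond order. Regarding the position of the saddle point along the path, the blind forecast that the transition state would be late does not hold: the transition state is central.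

The charges on the four reacting atoms can be followed from the open chain to the saddle point. C4 carries a charge of -0.28 e on C4 at the reactant end of the path and a charge of -0.21 e on C4 at the transition state. C6 has a charge of 0.44 e on C6 at the reactant end of the path and a charge of 0.47 e on C6 at the transition state. For O3 the values are a charge of -0.44 e on O3 at the reactant end of the path and a charge of -0.48 e on O3 at the transition state, and for C5 they are a charge of 0.32 e on C5 at the reactant end of the path and a charge of 0.31 e on C5 at the transition state.

There remain the energies, and their convention has to be fixed: the level is ωB97M-V/def2-TZVP//B3LYP-D3(BJ)/def2-SVP in the gas phase and the energies are given in electronic energy, unless something else is named; a barrier is counted from the minimum at the reactant end of the path. The two ends of the path are separated by a reaction energy in electronic energy between the minima at the two ends of the path at ωB97M-V/def2-TZVP//B3LYP-D3(BJ)/def2-SVP in the gas phase that comes to 21.9 kcal/mol. The height of the saddle point depends on the functional used. The method of the geometries yields a barrier of 49.7 kcal/mol in electronic energy above the minimum at the reactant end of the path at B3LYP-D3(BJ)/def2-SVP in the gas phase. A second functional on the same structures yields a barrier of 45.7 kcal/mol in electronic energy above the minimum at the reactant end of the path at M06-2X/def2-TZVP//B3LYP-D3(BJ)/def2-SVP in the gas phase. The reference treatment arrives at a barrier of 45.4 kcal/mol in electronic energy above the minimum at the reactant end of the path at ωB97M-V/def2-TZVP//B3LYP-D3(BJ)/def2-SVP in the gas phase. Against that value, the blind forecast of 48.0 kcal/mol for the barrier in electronic energy above the minimum at the reactant end of the path at ωB97M-V/def2-TZVP//B3LYP-D3(BJ)/def2-SVP in the gas phase lies 2.6 kcal/mol over the calculated value.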